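As drawn in `[H]/N=[C:4]1/C=N[C:3](C)([O:2]C)[O:6]1>>[H]/N=[C:4](/C=N\[C:3](C)=[O:6])[O:2]C`, C3 carries a methyl group and a methoxy group whose oxygen is O2, and C4 carries an imine group whose nitrogen bears one hydrogen.

A class means here the same pattern of bonds that form, break or change their order, between the same elements; its members are steps of two public data sets, computed anew.

The reactant is a ring of five atoms: C4, O6, C3, the ring nitrogen and a ring carbon with one hydrogen. That ring carbon is joined to C4 by a single bond and to the ring nitrogen by a double bond. C3 holds four single bonds, to O6, O2, the ring nitrogen and the carbon of its methyl group. O2 stands between C3 and a methyl carbon. O6 is the one ring oxygen and bridges C3 and C4. Besides O6, C4 holds the ring carbon by a single bond and the imine nitrogen by a double bond. Nothing joins O2 to C4 in the reactant.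

In this step the methoxy group passes from C3 to C4. C4-O2 forms, C3-O2 breaks and C4-O6 breaks, so the ring opens. C3-O6 rises to a double bond. At the saddle point the reacting atoms C3, O2, C4 and O6 form a ring of four atoms.

The product is an open chain: C4 now bears the methoxy group beside its imine group, and C3 bears O6 as a carbonyl oxygen beside its methyl group and the nitrogen.

The geometries come from B3LYP-D3(BJ)/def2-SVP; the barriers, electronic energies in the gas phase, count from the minimum at the reactant end of the path. The barrier of this step: 73.7 kcal/mol at M06-2X/def2-TZVP; 69.9 kcal/mol at ωB97M-V/def2-TZVP; the move, -3.8 kcal/mol. For that change the class's median is -3.6 kcal/mol over 112 steps computed alike; eight of ten lie between -5.0 kcal/mol and -2.8 kcal/mol; this step lies inside that span. For a next step of this class computed alike: add the class's median to the barrier at M06-2X/def2-TZVP and allow for 1.4 kcal/mol: in eight of ten or more of these steps the sum lay that near the barrier at ωB97M-V/def2-TZVP. For this step too the sum came within the allowance: 70.1 kcal/mol, 0.2 kcal/mol from its barrier at ωB97M-V/def2-TZVP; with nothing added the two barriers lie 3.8 kcal/mol apart; this step is itself among the 112 steps counted.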